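Let us put the whole step on the board: `CC(=O)OC[C:10]1=[CH:8][CH2:4][CH2:13][CH:5]=[C:1]1C.[CH:6]#[CH:3]>>CC(=O)OC[c:10]1[cH:8][cH:4][cH:13][cH:5][c:1]1C.[CH2:6]=[CH2:3]`. We begin with the substituents on the ring. The ring of `CC(=O)OC[C:10]1=[CH:8][CH2:4][CH2:13][CH:5]=[C:1]1C` has six carbons. A methylene carrying the ester group sits on C10, and a methyl group sits on the neighbouring C1. Neither group stands on C4 or C13, the two adjacent ring carbons that carry the hydrogens of interest, H4 on C4 and H13 on C13. C4 is bonded to C8 and C13 to C5, and these two carbons belong to the ring's double bonds, C10-C8 and C5-C1. The partner, `[CH:6]#[CH:3]`, carries no substituent at all on C6 or C3.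

As drawn, from left to right, this step is a transfer of two hydrogens from a cyclohexadiene to an alkyne, drawn as one step. H4-C6 and H13-C3 form, while H4-C4 and C13-H13 break.

How high is the saddle point of this step? And what becomes of that number when we change the kind of energy, or the level, on the same structures? Unless something else is named, an energy here is an electronic energy at ωB97M-V/def2-TZVP on geometries from B3LYP-D3(BJ)/def2-SVP in the gas phase and a barrier is counted from the separated molecules. On that footing we write down a 34.0 kcal/mol barrier at ωB97M-V/def2-TZVP//B3LYP-D3(BJ)/def2-SVP in the gas phase, in electronic energy, above the separated molecules.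

Now we go through the kinds of energy, one at a time. Zero-point energy is the vibrational energy that a molecule retains even in its lowest vibrational state. Including it, we write a 31.3 kcal/mol barrier at ωB97M-V/def2-TZVP//B3LYP-D3(BJ)/def2-SVP in the gas phase, in electronic energy with zero-point energy, above the separated molecules. Enthalpy comes next, with a 30.4 kcal/mol barrier at ωB97M-V/def2-TZVP//B3LYP-D3(BJ)/def2-SVP in the gas phase, in enthalpy, above the separated molecules. Free energy brings us to a 41.3 kcal/mol barrier at ωB97M-V/def2-TZVP//B3LYP-D3(BJ)/def2-SVP in the gas phase, in free energy (harmonic, 1 atm), above the separated molecules. The low-mode treatment gives a 41.6 kcal/mol barrier at ωB97M-V/def2-TZVP//B3LYP-D3(BJ)/def2-SVP in the gas phase, in free energy (low modes after Grimme, 1 atm), above the separated molecules. With the other standard state, the board carries a 39.4 kcal/mol barrier at ωB97M-V/def2-TZVP//B3LYP-D3(BJ)/def2-SVP in the gas phase, in free energy (harmonic, 1 M), above the separated molecules. Both choices applied at once give a 39.7 kcal/mol barrier at ωB97M-V/def2-TZVP//B3LYP-D3(BJ)/def2-SVP in the gas phase, in free energy (low modes after Grimme, 1 M), above the separated molecules.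

Next we keep the structures where they are and vary the level. On the geometries optimised at B3LYP-D3(BJ)/def2-SVP, the saddle point's and those of the minima on both sides, the barrier in electronic energy above the separated molecules in the gas phase comes to 22.9 kcal/mol at B3LYP-D3(BJ)/def2-SVP, 24.8 kcal/mol at B3LYP-D3(BJ)/6-31G(d), 31.6 kcal/mol at ωB97X-D/6-311+G(d,p), 28.1 kcal/mol at ωB97X-D/def2-SVP and 34.0 kcal/mol at ωB97M-V/def2-TZVP. Taking these one at a time, going from B3LYP-D3(BJ)/def2-SVP to B3LYP-D3(BJ)/6-31G(d)//B3LYP-D3(BJ)/def2-SVP, in electronic energy in the gas phase, raises the barrier, counted from the separated molecules, by 1.9 kcal/mol. Next on the board, going from B3LYP-D3(BJ)/def2-SVP to ωB97X-D/def2-SVP//B3LYP-D3(BJ)/def2-SVP, in electronic energy in the gas phase, raises the barrier, counted from the separated molecules, by 5.2 kcal/mol. Likewise, going from B3LYP-D3(BJ)/def2-SVP to ωB97X-D/6-311+G(d,p)//B3LYP-D3(BJ)/def2-SVP, in electronic energy in the gas phase, raises the barrier, counted from the separated molecules, by 8.7 kcal/mol.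

Where does the step lead? The step shows a reaction energy of -54.7 kcal/mol at B3LYP-D3(BJ)/def2-SVP in the gas phase, in electronic energy, between the minima at the two ends of the path. The same path carries a reaction energy of -49.4 kcal/mol at ωB97M-V/def2-TZVP//B3LYP-D3(BJ)/def2-SVP in the gas phase, in electronic energy, between the minima at the two ends of the path.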